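I start with the groups around the reacting atoms in `COC(=O)[C:1](C#N)=[N+:2]=[N-:9].CS(=O)(=O)[C:4]#[N:7]>>COC(=O)[C@@:1]1(C#N)[N:2]=[N:9][N:7]=[C:4]1S(C)(=O)=O`. C1 carries an ester group and a cyano group. It is also bonded to N2, and N9 is the end of the diazo unit. C4 carries the methylsulfonyl group, and its other neighbour is N7, through a triple bond. In the product C1 still holds the ester group and the cyano group, and C4 still holds the methylsulfonyl group. Now I read the bonds. C1-C4 forms. N9-N7 forms. Those are two new bonds, and the product has a five-membered ring of C1, N2, N9, N7 and C4. C1-N2 drops to a single bond. C4-N7 is a double bond in the product. As drawn, from left to right, this step is a 1,3-dipolar cycloaddition of a diazo compound to a cyano group.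

I fix the geometries next. The saddle point and the minima on both sides were optimised at B3LYP-D3(BJ)/def2-SVP, and each further level is a single point on those geometries. How high is the barrier there? How far does that number differ from level to level? I take these questions in turn. Unless the sentence names something else, read every energy as electronic energy at B3LYP-D3(BJ)/def2-SVP in the gas phase and every barrier as measured from the separated molecules. For the starting level, the calculation gives a barrier of 11.6 kcal/mol above the separated molecules, in electronic energy at B3LYP-D3(BJ)/def2-SVP in the gas phase. The two sides of the step come to a -4.0 kcal/mol reaction energy between the separate, relaxed molecules of the two sides, in electronic energy at B3LYP-D3(BJ)/def2-SVP in the gas phase.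

Now the other levels. I keep the basis set and change the functional. Next on my list stands a barrier of 21.5 kcal/mol above the separated molecules, in electronic energy at B3LYP/def2-SVP//B3LYP-D3(BJ)/def2-SVP in the gas phase. The two sides here come to a 5.5 kcal/mol reaction energy between the separate, relaxed molecules of the two sides, in electronic energy at B3LYP/def2-SVP//B3LYP-D3(BJ)/def2-SVP in the gas phase. What is the shift from my starting number? Set against B3LYP-D3(BJ)/def2-SVP, B3LYP/def2-SVP//B3LYP-D3(BJ)/def2-SVP raises the barrier, counted from the separated molecules, by 9.9 kcal/mol; both barriers are in electronic energy in the gas phase.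

Another functional, same basis set. I note a barrier of 11.3 kcal/mol above the separated molecules, in electronic energy at PBE0-D3(BJ)/def2-SVP//B3LYP-D3(BJ)/def2-SVP in the gas phase. Beside it I write a -10.6 kcal/mol reaction energy between the separate, relaxed molecules of the two sides, in electronic energy at PBE0-D3(BJ)/def2-SVP//B3LYP-D3(BJ)/def2-SVP in the gas phase. And the shift this time? Set against B3LYP-D3(BJ)/def2-SVP, PBE0-D3(BJ)/def2-SVP//B3LYP-D3(BJ)/def2-SVP moves the barrier, counted from the separated molecules, by 0.3 kcal/mol: the two values count as about the same; both barriers are in electronic energy in the gas phase.

The next functional, still on that basis set. Here I have a barrier of 16.4 kcal/mol above the separated molecules, in electronic energy at ωB97X-D/def2-SVP//B3LYP-D3(BJ)/def2-SVP in the gas phase. Beside it stands a -6.6 kcal/mol reaction energy between the separate, relaxed molecules of the two sides, in electronic energy at ωB97X-D/def2-SVP//B3LYP-D3(BJ)/def2-SVP in the gas phase. I check the shift again. Set against B3LYP-D3(BJ)/def2-SVP, ωB97X-D/def2-SVP//B3LYP-D3(BJ)/def2-SVP raises the barrier, counted from the separated molecules, by 4.8 kcal/mol; both barriers are in electronic energy in the gas phase.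

Now I hold this functional and change the basis set. With the new basis set I note a barrier of 18.7 kcal/mol above the separated molecules, in electronic energy at ωB97X-D/6-311+G(d,p)//B3LYP-D3(BJ)/def2-SVP in the gas phase. The two sides come to a -4.1 kcal/mol reaction energy between the separate, relaxed molecules of the two sides, in electronic energy at ωB97X-D/6-311+G(d,p)//B3LYP-D3(BJ)/def2-SVP in the gas phase. What is the shift here? Set against B3LYP-D3(BJ)/def2-SVP, ωB97X-D/6-311+G(d,p)//B3LYP-D3(BJ)/def2-SVP raises the barrier, counted from the separated molecules, by 7.1 kcal/mol; both barriers are in electronic energy in the gas phase.

One basis set remains. It brings a barrier of 23.6 kcal/mol above the separated molecules, in electronic energy at ωB97X-D/def2-TZVP//B3LYP-D3(BJ)/def2-SVP in the gas phase. For the two sides I write a -0.2 kcal/mol reaction energy between the separate, relaxed molecules of the two sides, in electronic energy at ωB97X-D/def2-TZVP//B3LYP-D3(BJ)/def2-SVP in the gas phase. One shift is still open. Set against B3LYP-D3(BJ)/def2-SVP, ωB97X-D/def2-TZVP//B3LYP-D3(BJ)/def2-SVP raises the barrier, counted from the separated molecules, by 12.0 kcal/mol; both barriers are in electronic energy in the gas phase.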